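Bonds to track in `CC[C@:9]1(c2cccc(Cl)c2)[CH2:6][C:8](=O)[O:2]1>>CC[C:9](c1cccc(Cl)c1)=[O:2].O=[C:8]=[CH2:6]`: C6-C9 and O2-C8 break, while C6-C8 and C9-O2 stay in place and each rises to a double bond. As drawn, from left to right, this step is a [2+2] cycloreversion of a beta-lactone to a ketene and a carbonyl compound.

The reactant is a single neutral molecule with a ring of four atoms, running O2, C8, C6, C9 and back to O2. C8 is the carbonyl carbon of the lactone; its exocyclic oxygen carries no label and stays doubly bonded to C8 throughout. O2 is the ring oxygen, singly bonded to both C8 and C9. C6 is a ring methylene, with two hydrogens and no other substituent, bonded to C8 and C9. C9 is the substituted ring carbon: besides O2 and C6 it bears an ethyl group and a phenyl ring with a chlorine meta to the point of attachment. That makes C9 a quaternary carbon and the one stereocentre of the molecule, drawn with a defined configuration. The ethyl group and the aryl ring have no bond on the list of changes, and the chlorine stays on its ring.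

The cut runs through two ring bonds that share no atom, C6-C9 and O2-C8, and the ring splits into two pairs: C6 with C8, and C9 with O2. Two neutral molecules come out. In the ketene, C8 bears the exocyclic oxygen and a double bond to C6, and C6 keeps its two hydrogens. In the ketone, C9 bears the ethyl group, the aryl ring and a double bond to O2, and the stereocentre is gone.

On geometries from B3LYP-D3(BJ)/def2-SVP throughout: electronic energies in the gas phase, with barriers from the reactant at its lowest located minimum. -2.7 kcal/mol: by so much this step's barrier moves from B3LYP-D3(BJ)/def2-SVP, 48.4 kcal/mol, to B3LYP-D3(BJ)/def2-TZVP, 45.7 kcal/mol. Eight of ten of the 161 steps of its class computed alike show a move between -3.6 kcal/mol and -2.3 kcal/mol, with a median of -2.7 kcal/mol: this step lies inside that span. What to allow for on a next step of this class computed alike: 0.9 kcal/mol around the barrier at B3LYP-D3(BJ)/def2-SVP with the class's median added, as in eight of ten or more of these steps. For this step too the sum came within the allowance: 45.7 kcal/mol, 0.0 kcal/mol from its barrier at B3LYP-D3(BJ)/def2-TZVP. B3LYP-D3(BJ)/def2-TZVP puts this step's barrier too low: on the same geometries ωB97M-V/def2-TZVP gives 55.2 kcal/mol.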